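`Cl[C:9]([CH:5]=[CH2:8])=[CH2:6].COC(=O)[C:2](SC)=[CH2:7]`

Two new bonds have to be made here, C8-C7 and C6-C2, and nothing has to be cut outright. The diene `Cl[C:9]([CH:5]=[CH2:8])=[CH2:6]` carries its chlorine on C9, an inner carbon; its two methylene ends are C8 and C6. The partner alkene `COC(=O)[C:2](SC)=[CH2:7]` has a plain methylene at C7, while C2 holds both the ester group and the methylthio group. As C8-C7 forms and C6-C2 forms, C8-C5 drops to a single bond, C9-C6 drops to a single bond, and C7-C2 drops to a single bond. In exchange, C5-C9 rises to a double bond. What comes out is the cyclohexene `COC(=O)[C@@:2]1(SC)[CH2:6][C:9](Cl)=[CH:5][CH2:8][CH2:7]1`, with the chlorine on the ring alkene and C2 as a carbon bearing four different substituents.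

At the saddle point the reacting atoms form a ring of six, with the diene s-cis and the approach exo. That structure, and the minima on both sides of it, were optimised at B3LYP-D3(BJ)/def2-SVP in the gas phase. All other levels named below are single points on those same geometries.

For someone planning this cycloaddition, the questions are practical ones. How high is the barrier? And how does the answer depend on the level chosen for the energy? One convention is needed for what comes next: barriers are counted from the separated molecules; unless something else is named they are given in electronic energy, in the gas phase, at B3LYP-D3(BJ)/def2-SVP.

The shifts come before the barriers themselves. Keeping the name of the method and taking the other basis set to begin with, in electronic energy in the gas phase, the change from B3LYP-D3(BJ)/def2-SVP to B3LYP-D3(BJ)/def2-TZVP//B3LYP-D3(BJ)/def2-SVP raises the barrier, counted from the separated molecules, by 4.0 kcal/mol. Next is the second method with its first basis set: in electronic energy in the gas phase, the change from B3LYP-D3(BJ)/def2-SVP to M06-2X/6-31G(d)//B3LYP-D3(BJ)/def2-SVP raises the barrier, counted from the separated molecules, by 4.9 kcal/mol. With the remaining basis set, in electronic energy in the gas phase, the change from B3LYP-D3(BJ)/def2-SVP to M06-2X/6-311+G(d,p)//B3LYP-D3(BJ)/def2-SVP raises the barrier, counted from the separated molecules, by 5.4 kcal/mol.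

Now the barriers, in the same order. The starting figure, at the geometry's own level, is a 6.5 kcal/mol barrier in electronic energy above the separated molecules at B3LYP-D3(BJ)/def2-SVP in the gas phase. The first single point yields a 10.5 kcal/mol barrier in electronic energy above the separated molecules at B3LYP-D3(BJ)/def2-TZVP//B3LYP-D3(BJ)/def2-SVP in the gas phase. The next one has an 11.3 kcal/mol barrier in electronic energy above the separated molecules at M06-2X/6-31G(d)//B3LYP-D3(BJ)/def2-SVP in the gas phase. The closing entry is an 11.9 kcal/mol barrier in electronic energy above the separated molecules at M06-2X/6-311+G(d,p)//B3LYP-D3(BJ)/def2-SVP in the gas phase.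

What does ring formation return in energy? For the geometry's own level the answer is a reaction energy in electronic energy between the separate, relaxed molecules of the two sides at B3LYP-D3(BJ)/def2-SVP in the gas phase that comes to -49.3 kcal/mol. The following single point has a reaction energy in electronic energy between the separate, relaxed molecules of the two sides at B3LYP-D3(BJ)/def2-TZVP//B3LYP-D3(BJ)/def2-SVP in the gas phase that comes to -41.0 kcal/mol. Then comes a reaction energy in electronic energy between the separate, relaxed molecules of the two sides at M06-2X/6-31G(d)//B3LYP-D3(BJ)/def2-SVP in the gas phase that comes to -54.0 kcal/mol. The list ends with a reaction energy in electronic energy between the separate, relaxed molecules of the two sides at M06-2X/6-311+G(d,p)//B3LYP-D3(BJ)/def2-SVP in the gas phase that comes to -50.0 kcal/mol.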